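Start with what is drawn. The cyclobutyl member `C[C@H:2]1[CH:7]=[C:3](C2CCC2)[CH2:1][S:5]1(=O)=O` and the acetyl member `CC(=O)[C:3]1=[CH:7][C@H:2](C)[S:5](=O)(=O)[CH2:1]1` are five-membered cyclic sulfones. In each ring S5 carries two oxygens and is bonded to the methylene carbon C1 and to C2, which bears a methyl group. C3 and C7 share the ring double bond. The one change stands on C3: a cyclobutyl group in one member, an acetyl group in the other. C3 is next to C1, and it is itself one of the reacting atoms. C1-S5 and C2-S5 break, sulfur dioxide leaves, C3-C1 and C2-C7 rise to double bonds, and C7-C3 drops to a single bond. What does a group on C3 do to this step?

The forecaster reasoned that a delocalized four-carbon system should develop across C1, C3, C7 and C2 at the transition state. The acetyl carbonyl would then belong to a longer conjugated array, and that should stabilise the transition state beyond the reactant. The forecaster judged that the saturated cyclobutyl group would treat reactant and transition state about equally. The forecaster expected the acetyl member to have the lower barrier, and it guessed a size for the gap as well.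

Energies are given in electronic energy at ωB97M-V/def2-TZVP//B3LYP-D3(BJ)/def2-SVP in the gas phase, unless something else is named, and a barrier is counted from the reactant at its lowest located minimum. The blind forecast that the acetyl member would have the lower barrier holds: the barrier in electronic energy above the reactant at its lowest located minimum at ωB97M-V/def2-TZVP//B3LYP-D3(BJ)/def2-SVP in the gas phase for the cyclobutyl member, 34.5 kcal/mol, is higher than that for the acetyl member, 32.9 kcal/mol. On the size of the separation, the blind forecast of 1.5 kcal/mol for the gap by which the acetyl member would lie below the other, both barriers taken in electronic energy above the reactant at its lowest located minimum at ωB97M-V/def2-TZVP//B3LYP-D3(BJ)/def2-SVP in the gas phase, came out 0.1 kcal/mol too small, which counts as a hit. From one member to the other, the barrier in electronic energy above the reactant at its lowest located minimum at ωB97M-V/def2-TZVP//B3LYP-D3(BJ)/def2-SVP in the gas phase of the acetyl member lies 1.6 kcal/mol below that of the cyclobutyl member.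

A barrier alone leaves open what happens at the saddle point. The varied group stands next to C1. The bonds to ask about are C1-S5, then C2-S5. How long is each of them? C2-S5 at the transition state of the cyclobutyl member, 2.48 Å, is longer than C1-S5, 2.13 Å. Now the acetyl member: C2-S5 at the transition state of the acetyl member, 2.47 Å, is longer than C1-S5, 2.14 Å.

Two further measures need a definition. The charges are IAO charges and the bond orders are of Wiberg's kind, in the IAO basis, at B3LYP-D3(BJ)/def2-SVP. How far has each bond come? At the transition state of the cyclobutyl member, C1-S5 is less advanced than C2-S5, and C2-S5 is further along than C1-S5 at the transition state of the acetyl member. Do the two saddle points part ways in distances or carbon charges? The two members are about the same in the C2-S5 distance, the C1-S5 distance, the charge on C2 and the charge on C1, all at the transition state. One atom remains to check, the departing sulfur. S5 carries a charge of 1.50 e on S5 at the transition state of the cyclobutyl member and a charge of 1.52 e on S5 at the transition state of the acetyl member. And where on the path does the saddle point lie? The transition state is central in both members.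

Where does the step end? Each member gives sulfur dioxide and a diene, `C=C(/C=C/C)C1CCC1` for the cyclobutyl member and `C=C(/C=C/C)C(C)=O` for the acetyl member. The reaction energy in electronic energy between the separate, relaxed molecules of the two sides at ωB97M-V/def2-TZVP//B3LYP-D3(BJ)/def2-SVP in the gas phase for the cyclobutyl member, 18.8 kcal/mol, is lower than that for the acetyl member, 20.2 kcal/mol.

One more look at the barriers remains. The barrier in electronic energy above the reactant at its lowest located minimum at B3LYP-D3(BJ)/def2-SVP in the gas phase for the cyclobutyl member, 19.7 kcal/mol, and that for the acetyl member, 19.2 kcal/mol, are about the same.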